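`COC(=O)O[C:1](=[CH2:7])[CH-:5][N+:3](C)=[CH2:6]`

Bonds to make and break, by label: C6-C7, C1-C7, N3-C6 and C1-C5 in `COC(=O)O[C:1](=[CH2:7])[CH-:5][N+:3](C)=[CH2:6]>>COC(=O)O[C:1]1=[CH:5][N:3](C)[CH2:6][CH2:7]1`.

As drawn, from left to right, this step is a 1,5-electrocyclisation of a C-vinyl azomethine ylide.

Left side: one overall neutral molecule built on an open chain of five atoms, C7, C1, C5, N3 and C6 in that order. It carries two formal charges, plus on N3 and minus on C5, and C5 has a single hydrogen. Both ends of the chain are methylene carbons: C7 is double-bonded to C1, and C6 is double-bonded to N3. C1 holds the methyl carbonate group through an oxygen, and N3 holds a methyl group. Right side: one neutral molecule with a five-membered ring that contains one nitrogen and has no formal charges anywhere. The new sigma bond is C6-C7, joining the two methylene ends, so the chain closes on itself. No connection between atoms is lost. N3-C6 drops to a single bond, and the plus on N3 is gone. C1-C7 drops to a single bond. C1-C5 rises to a double bond, and the minus on C5 is gone. The ring's one double bond carries the methyl carbonate group at C1, and N3 sits on its other carbon, C5.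

Each reaction energy is the difference between the reactant and the product, each at its lowest located minimum: what the product side has, less what the reactant side has; the class is one in which one molecule becomes another; everything here is at B3LYP-D3(BJ)/def2-SVP in the gas phase, the geometries and harmonic frequencies too; free energies are for ideal gases at 298.15 K, each species at 1 atm. This step has an electronic reaction energy of -36.5 kcal/mol; in free energy it stands at -33.5 kcal/mol: a correction of +3.0 kcal/mol. +1.4 kcal/mol is the entropy term by itself: with the count of molecules unchanged, translation carries over and rotation nearly so; zero-point energy and thermal enthalpy make up the other +1.6 kcal/mol of the correction. Whatever the class, over 14,077 computed steps in which one molecule becomes another, the largest with 26 non-hydrogen atoms, the correction has a median of 0.0 kcal/mol, and four in five lie between -1.7 kcal/mol and +2.8 kcal/mol; where no class is known, nothing is added to the electronic reaction energy; keep a margin of 2.8 kcal/mol. Among 124 counted steps of this class the median correction is +2.7 kcal/mol; +2.1 kcal/mol to +3.2 kcal/mol holds four in five; the step told here stands inside that range. With the class known, add 2.7 kcal/mol to a further step's electronic reaction energy to get the one in free energy, with a margin of 0.6 kcal/mol (how far that range reaches from its median); the two margins come from how far the corrections scatter; the error of the level itself is in neither. This step by the coarser rule: -36.5 kcal/mol unchanged, against -33.5 kcal/mol from the calculation, a gap of 3.0 kcal/mol, outside that rule's margin of 2.8 kcal/mol. The class's rule on this step: -36.5 kcal/mol plus 2.7 kcal/mol gives -33.8 kcal/mol, 0.3 kcal/mol from the computed -33.5 kcal/mol, inside the class's margin of 0.6 kcal/mol; the nearer estimate is the class's.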